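`O=C(CC[C:1](c1cccs1)=[O:4])c1cccs1.[FeH2:6]<-1<-2(<-[P:5](c3ccccc3)(CC[NH:8]1CC[P]2(c1ccccc1)c1ccccc1)c1ccccc1)<-[C-]#[O+]`

Hydrogens H6a and H6b sit on iron Fe6, beside nitrogen N8 and phosphorus P5, in this step: `O=C(CC[C:1](c1cccs1)=[O:4])c1cccs1.[FeH2:6]<-1<-2(<-[P:5](c3ccccc3)(CC[NH:8]1CC[P]2(c1ccccc1)c1ccccc1)c1ccccc1)<-[C-]#[O+]>>[FeH+:6]<-1<-2(<-[NH:8](CC[P]1(c1ccccc1)c1ccccc1)CC[P:5]2(c1ccccc1)c1ccccc1)<-[C-]#[O+].O=C(CC[C@@H:1](c1cccs1)[O-:4])c1cccs1`. The step is the shift of a hydride from a pincer complex of iron to a carbonyl group, as far as the ion pair. Arrows in the drawing mark ligands that give both electrons of the bond. A neural network potential named OrbMol v2 produced both energies and geometries. The ligands of Fe6 at the start include carbon monoxide and an amine pincer with two diphenylphosphino arms, and the complex was taken as a singlet throughout. Each arm joins N8 through an ethylene bridge, and each arm closes a five-membered ring with Fe6. H8 sits on N8 in the drawing. The partner is a diketone: an ethylene bridge links its carbonyl groups, and each carbonyl carbon carries a thiophene ring. C1 is one of those carbonyl carbons, double-bonded to O4. As drawn, C1-H6b forms, and Fe6-H6b breaks. In the final drawing C1 carries a hydrogen, a thiophene ring and O4 with a minus charge, Fe6 carries a plus charge, and the second carbonyl group stands untouched. H6a, the carbon monoxide and the pincer stay on Fe6. The drawing leaves some questions open. How do the partners lie at the start? How far along is H6b in the transition structure, between C1 and Fe6? Does H6b let go of Fe6 at the end? What becomes of H8, and does O4 find it? How tall is the climb, and how does the end sit against the start? Take the first question first. At the start the two molecules form one complex. No bond lengths are given for the start and the end, as too few were checked. The middle of the walk comes next. C1-H6b is 1.64 Å at the transition state, and Fe6-H6b is 1.65 Å in the transition state. O4···H8 measures 1.82 Å at the saddle, and N8-H8 is 1.03 Å at the transition state. O4-C1 is 1.25 Å at the saddle, and Fe6-N8 stands at 2.06 Å at the saddle point. Fe6-P5 is 2.19 Å in the transition structure, and at the transition state Fe6-H6a reads 1.53 Å. At the end H6b still bridges to Fe6, although the drawing gives no bond. H8 stays on N8, and at the end it holds O4 in an ion pair, and its own move was not followed. Now the energies. OrbMol v2 imitates ωB97M-V/def2-TZVPD, and a small network taught at that level on similar steps corrected its electronic energies. Electronic energies contain no zero-point energy, and a hydrogen moves in this step. The measure is gas-phase electronic energy, from the first minimum. The step asks for a climb of 6.4 kcal/mol to the saddle point. The start is one located arrangement of the partners, in one conformer, which need not be the lowest. Counted from the start, the final form is 1.8 kcal/mol higher, leaving 4.6 kcal/mol for the reverse step. Only this one step of the cycle was calculated.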